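What has to be made and broken in `Brc1ccc([C@H:9]([CH2:2][CH:8]=[CH2:7])[CH:5]=[CH2:4])cc1>>Brc1ccc(/[CH:9]=[CH:5]\[CH2:4][CH2:7][CH:8]=[CH2:2])cc1`? C7-C4 has to form, joining the two terminal carbons of the reactant, and C2-C9 has to break, which parts the methylene carbon C2 from C9, the carbon that carries the bromophenyl ring. The drawing asks for more than those two changes. C8-C2 rises to a double bond and C9-C5 rises to a double bond, while C7-C8 drops to a single bond and C5-C4 drops to a single bond. The step drawn here, read from left to right, is a Cope rearrangement.

What does the path have to pass through? At the saddle point the reacting atoms form a ring of six atoms, in the shape of a boat. The saddle point and the minima on both sides were optimised at B3LYP-D3(BJ)/def2-SVP, and each other level here is a single point on those geometries. A careful reader now has two open questions. What does each level do to the barrier, and what reaction energy does each level assign to the step? The level is B3LYP-D3(BJ)/def2-SVP in the gas phase, the energies are given in electronic energy and a barrier is counted from the reactant at its lowest located minimum, unless something else is named.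

Take the levels one functional after another, and under each functional one basis set after another. Begin with a change of basis set alone: what does B3LYP-D3(BJ)/6-31G(d) do to the count? With B3LYP-D3(BJ)/def2-SVP as the reference, B3LYP-D3(BJ)/6-31G(d)//B3LYP-D3(BJ)/def2-SVP moves the barrier, counted from the reactant at its lowest located minimum, by no more than 0.1 kcal/mol, in electronic energy in the gas phase: the two values count as about the same. What does PBE0-D3(BJ)/def2-SVP make of those geometries? With B3LYP-D3(BJ)/def2-SVP as the reference, PBE0-D3(BJ)/def2-SVP//B3LYP-D3(BJ)/def2-SVP gives a barrier, counted from the reactant at its lowest located minimum, that is 3.8 kcal/mol higher, in electronic energy in the gas phase. And with the basis set exchanged, at PBE0-D3(BJ)/def2-TZVP? With B3LYP-D3(BJ)/def2-SVP as the reference, PBE0-D3(BJ)/def2-TZVP//B3LYP-D3(BJ)/def2-SVP gives a barrier, counted from the reactant at its lowest located minimum, that is 3.2 kcal/mol higher, in electronic energy in the gas phase. Two levels remain, and each has to be asked separately. With B3LYP-D3(BJ)/def2-SVP as the reference, ωB97M-V/def2-TZVP//B3LYP-D3(BJ)/def2-SVP gives a barrier, counted from the reactant at its lowest located minimum, that is 9.8 kcal/mol higher, in electronic energy in the gas phase. With B3LYP-D3(BJ)/def2-SVP as the reference, ωB97X-D/def2-TZVP//B3LYP-D3(BJ)/def2-SVP gives a barrier, counted from the reactant at its lowest located minimum, that is 9.4 kcal/mol higher, in electronic energy in the gas phase.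

A shift leaves the height itself open. What are the barriers, level by level, in the same order? With the saddle point and the minima on both sides kept as optimised at B3LYP-D3(BJ)/def2-SVP, the barrier in electronic energy above the reactant at its lowest located minimum in the gas phase comes to 37.6 kcal/mol at B3LYP-D3(BJ)/def2-SVP, 37.5 kcal/mol at B3LYP-D3(BJ)/6-31G(d), 41.4 kcal/mol at PBE0-D3(BJ)/def2-SVP, 40.8 kcal/mol at PBE0-D3(BJ)/def2-TZVP, 47.4 kcal/mol at ωB97M-V/def2-TZVP and 47.0 kcal/mol at ωB97X-D/def2-TZVP.

The second question is still waiting: what separates the two ends of the step, reactant and product? For the level of the geometry and its companion with the other basis set, the calculation gives a -4.4 kcal/mol reaction energy in electronic energy between the reactant and the product, each at its lowest located minimum at B3LYP-D3(BJ)/def2-SVP in the gas phase and a -4.9 kcal/mol reaction energy in electronic energy between the reactant and the product, each at its lowest located minimum at B3LYP-D3(BJ)/6-31G(d)//B3LYP-D3(BJ)/def2-SVP in the gas phase. The next pair of levels brings a -4.5 kcal/mol reaction energy in electronic energy between the reactant and the product, each at its lowest located minimum at PBE0-D3(BJ)/def2-SVP//B3LYP-D3(BJ)/def2-SVP in the gas phase and a -3.8 kcal/mol reaction energy in electronic energy between the reactant and the product, each at its lowest located minimum at PBE0-D3(BJ)/def2-TZVP//B3LYP-D3(BJ)/def2-SVP in the gas phase. The remaining pair brings a -2.0 kcal/mol reaction energy in electronic energy between the reactant and the product, each at its lowest located minimum at ωB97M-V/def2-TZVP//B3LYP-D3(BJ)/def2-SVP in the gas phase and a -3.0 kcal/mol reaction energy in electronic energy between the reactant and the product, each at its lowest located minimum at ωB97X-D/def2-TZVP//B3LYP-D3(BJ)/def2-SVP in the gas phase.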